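Start with the bonds, and keep the labelled step in front of you: `C[C:3]1=[CH:2][C@@H:6](C2CC2)[O:1]1>>C[C:3](/[CH:2]=[CH:6]/C1CC1)=[O:1]`. O1-C6 breaks. O1-C3 rises to a double bond, C2-C6 rises to a double bond, and C3-C2 drops to a single bond. The step drawn here, read from left to right, is a four-electron ring opening of a 2H-oxete.

Now, what do the reacting atoms carry? C3 bears a methyl group, C2 bears one hydrogen, and C6 bears one hydrogen and a cyclopropyl group. The ring of the reactant has four atoms, one of them oxygen. In the product that ring is gone, while the cyclopropyl group comes through untouched. That leaves you with some open questions. How far has the breaking bond stretched at the transition state? Where do the other three bonds stand at that moment? Does charge gather on O1 as it parts from C6? And what does the step cost?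

Fix your terms before you go on: the bond orders are of Wiberg's kind, in the IAO basis and the charges are IAO charges, at B3LYP-D3(BJ)/def2-SVP.

Take the breaking bond. The path begins with O1-C6 at 1.48 Å at the reactant end of the path and reaches O1-C6 at 1.98 Å at the transition state. That same structure has a bond order of 0.49 for O1-C6, and O1-C6 has covered 48% of the way to its product bond order. What about the other three bonds? The optimised saddle point has a bond order of 1.33 for O1-C3, a bond order of 1.20 for C2-C6 and a bond order of 1.50 for C3-C2. So where on the way from reactant to product are you? The transition state is central, and the path has a single stage.

Next, the charge. On the oxygen you go from a charge of -0.39 e on O1 at the reactant end of the path to a charge of -0.47 e on O1 at the transition state. And at the other end of the breaking bond? There you go from a charge of 0.12 e on C6 at the reactant end of the path to a charge of 0.10 e on C6 at the transition state.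

Now for the cost, and here is how it is counted: barriers are counted from the reactant at its lowest located minimum; unless something else is named they are given in free energy (harmonic, 1 atm), in the gas phase, at M06-2X/def2-TZVP//B3LYP-D3(BJ)/def2-SVP. For this step the calculation gives a 22.8 kcal/mol barrier in free energy (harmonic, 1 atm) above the reactant at its lowest located minimum at M06-2X/def2-TZVP//B3LYP-D3(BJ)/def2-SVP in the gas phase. What happens if you surround the molecule with a continuum? Going from the gas phase to a conductor-like polarizable continuum model of acetonitrile at B3LYP-D3(BJ)/def2-SVP, in electronic energy, lowers the barrier, counted from the reactant at its lowest located minimum, by 2.1 kcal/mol. And where does the step end? It ends with a -27.2 kcal/mol reaction energy in free energy (harmonic, 1 atm) between the separate, relaxed molecules of the two sides at M06-2X/def2-TZVP//B3LYP-D3(BJ)/def2-SVP in the gas phase.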